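The bonds at stake in `N#CC[N+:6]([B-:4](Cl)(Cl)[CH2:2][CH:5]=[CH2:3])=[CH2:1]` are C3-C1, which has to form, and C2-B4, which has to break. C2 is the methylene end of the allyl group on boron, the carbon joined to B4, and C3 is the terminal carbon of that group's double bond. C1 is the methylene carbon double-bonded to N6, and N6 also carries B4 and the cyanomethyl group. B4 bears two chlorine atoms and a formal negative charge, N6 a formal positive charge.

The whole step is drawn as `N#CC[N+:6]([B-:4](Cl)(Cl)[CH2:2][CH:5]=[CH2:3])=[CH2:1]>>N#CC[N:6]([B:4](Cl)Cl)[CH2:1][CH2:3][CH:5]=[CH2:2]`. Along it the allyl group leaves B4 and attaches to C1 by its other end. C5-C2 rises to a double bond, while C3-C5 drops to a single bond and N6-C1 drops to a single bond. The formal charges of the drawing are gone in `C=CCCN(CC#N)B(Cl)Cl`, where boron has three neighbours.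

Both paths make and break the same bonds, and they start and end at the same structures. The fork lies in the ring of six atoms that C1, N6, B4, C2, C5 and C3 form at the transition state. On one path these atoms lie roughly as in the chair form of cyclohexane, on the other roughly as in its boat form. How far has each path come at its transition state? How high is each barrier above the shared reactant? And what tells the two transition states apart?

Take the chair first, with a scale for bond change in hand: bond orders are Wiberg bond orders in the IAO basis, at B3LYP-D3(BJ)/def2-SVP. At its saddle point the optimised structure has C3-C1 at 2.13 Å and C2-B4 at 1.74 Å at the transition state of the allyl shift over the chair path. The two forming and breaking bonds have made 27% of their change in bond order on average. Which of the two bonds has come further? C3-C1 is further along than C2-B4 at the transition state of the allyl shift over the chair path.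

Now the boat. Its saddle point has C3-C1 at 2.05 Å and C2-B4 at 1.87 Å at the transition state of the allyl shift over the boat path. The two forming and breaking bonds have made 40% of their change in bond order on average. The same question applies to this structure, and at the transition state of the allyl shift over the boat path, C3-C1 is further along than C2-B4.

Next come the energies. Here the level is ωB97M-V/def2-TZVP//B3LYP-D3(BJ)/def2-SVP in the gas phase, energies are told in electronic energy and a barrier is measured from the reactant at its lowest located minimum, save where something else is named. How much energy separates the two ends of the step? The reaction energy in electronic energy between the reactant and the product, each at its lowest located minimum at ωB97M-V/def2-TZVP//B3LYP-D3(BJ)/def2-SVP in the gas phase on the allyl shift over the boat path, -23.3 kcal/mol, and that on the allyl shift over the chair path, -23.3 kcal/mol, are about the same. How high does each path go between those ends? Going from the allyl shift over the boat path to the allyl shift over the chair path lowers the barrier in electronic energy above the reactant at its lowest located minimum at ωB97M-V/def2-TZVP//B3LYP-D3(BJ)/def2-SVP in the gas phase by 9.5 kcal/mol, from 16.4 kcal/mol to 6.9 kcal/mol. The allyl shift over the chair path is favoured over the allyl shift over the boat path, of the paths computed. A second pair of barriers stands beside these: the barrier in electronic energy above the reactant at its lowest located minimum at B3LYP-D3(BJ)/def2-SVP in the gas phase on the allyl shift over the chair path, 2.9 kcal/mol, is lower than that on the allyl shift over the boat path, 12.5 kcal/mol.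

Where on the path does each transition state stand? The transition state of the allyl shift over the chair path is early, and the transition state of the allyl shift over the boat path is central. How much of the bond change has each of them made? The mean share of their change in bond order that the two forming and breaking bonds have made at the transition state of the allyl shift over the chair path, 27%, is smaller than that at the transition state of the allyl shift over the boat path, 40%. How evenly do the two bonds move on each path? The synchronicity at the transition state of the allyl shift over the boat path, 0.81, is larger than that at the transition state of the allyl shift over the chair path, 0.67.

Bond by bond, how do the two saddle points compare? C3-C1 at the transition state of the allyl shift over the chair path, 2.13 Å, is longer than that bond at the transition state of the allyl shift over the boat path, 2.05 Å. C2-B4 at the transition state of the allyl shift over the chair path, 1.74 Å, is shorter than that bond at the transition state of the allyl shift over the boat path, 1.87 Å.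

Does the C2-B4 distance at the transition state go along with the barrier in this pair? In this pair the lower barrier in electronic energy above the reactant at its lowest located minimum at ωB97M-V/def2-TZVP//B3LYP-D3(BJ)/def2-SVP in the gas phase goes with the shorter C2-B4 distance at the transition state.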